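`Cl/[CH:1]=[CH:5]\[CH:7]=[CH2:3].COC(=O)[C:6](Br)=[CH2:9]`

I start with the ring of reacting atoms at the saddle point. I count six: C1, C5, C7, C3, C6, C9. I walk round it once to be sure. C1 is joined to C5, C5 to C7, C7 to C3. Those four belong to the diene `Cl/[CH:1]=[CH:5]\[CH:7]=[CH2:3]`. C6 and C9 belong to the alkene `COC(=O)[C:6](Br)=[CH2:9]`. The ring is completed by two contacts between the partners.

Now the substituents. C1 bears the chlorine. C3 is a plain methylene end. C6 bears the bromine and the methyl ester group. C9 is the other methylene end.

Which bonds must change? I read them off the product `COC(=O)[C@@:6]1(Br)[CH2:3][CH:7]=[CH:5][C@H:1](Cl)[CH2:9]1`. C3-C6 forms. C1-C9 forms. That makes two new bonds. C7-C5 rises to a double bond. C3-C7 drops to a single bond. C5-C1 drops to a single bond. C6-C9 drops to a single bond. The product is a cyclohexene. Chlorine sits on C1 and bromine with the ester on C6, with C9 between them.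

The shape of the transition state is endo, with the diene s-cis. I take that as given and move on.

Now I need an energy, and an energy needs a convention. I fix it once: the level is B3LYP-D3(BJ)/def2-SVP in the gas phase and the energies are given in electronic energy, unless something else is named; a barrier is counted from the separated molecules. The saddle point and the minima on both sides were optimised at this level. Every other level is a single point on those geometries.

What is open? How high is the barrier at the geometry's own level? What does each of the other three levels do to it? By how much?

I take the shifts before the barriers. I keep the basis set and change only the name of the level next to the geometry's own: going from B3LYP-D3(BJ)/def2-SVP to B3LYP/def2-SVP//B3LYP-D3(BJ)/def2-SVP, in electronic energy in the gas phase, raises the barrier, counted from the separated molecules, by 12.2 kcal/mol. I commit to that and go on. The next level has another name and another basis set: going from B3LYP-D3(BJ)/def2-SVP to M06-2X/def2-TZVP//B3LYP-D3(BJ)/def2-SVP, in electronic energy in the gas phase, raises the barrier, counted from the separated molecules, by 7.2 kcal/mol. The third keeps that second basis set: going from B3LYP-D3(BJ)/def2-SVP to ωB97X-D/def2-TZVP//B3LYP-D3(BJ)/def2-SVP, in electronic energy in the gas phase, raises the barrier, counted from the separated molecules, by 9.9 kcal/mol.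

Three shifts are now noted. Only now do I ask for the barriers themselves, in the same order of levels. As the calculation has it, on the geometries optimised at B3LYP-D3(BJ)/def2-SVP, the saddle point's and those of the minima on both sides, the barrier in electronic energy above the separated molecules in the gas phase comes to 15.5 kcal/mol at B3LYP-D3(BJ)/def2-SVP, 27.7 kcal/mol at B3LYP/def2-SVP, 22.7 kcal/mol at M06-2X/def2-TZVP and 25.4 kcal/mol at ωB97X-D/def2-TZVP.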